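The forecaster had the drawn molecules in front of it, the list of bonds that change, the level and the medium, and no number from the calculation. The drawing it had was this: `COC[CH2:3][OH:7].Fc1ccccc1[N:1]=[CH2:8]>>COC[CH:3]=[O:7].Fc1ccccc1[NH:1][CH3:8]`. As drawn, from left to right, this step is an uncatalysed transfer of two hydrogens from an alcohol to an imine. Partner A is `COC[CH2:3][OH:7]`, which bears O7, C3, H3 and H7, and partner B is `[CH2:8]=[N:1]c1ccccc1F`, which bears N1 and C8.

The drawing can be read plainly. C3 is bonded to O7, to H3 and to a methoxymethyl group, and H7 is bonded to O7. N1 carries a benzene ring with a fluorine on the neighbouring ring carbon, and N1 is doubly bonded to C8, a methylene end. Two bonds form, H3-C8 and H7-N1, and two break, H3-C3 and O7-H7. C3-O7 gains double-bond character, and C8-N1 drops to a single bond. The right-hand side holds an aldehyde and an amine that keeps the fluorinated ring.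

The forecaster pictured both hydrogens moving in one coupled event around a closed ring of atoms. It reasoned that a strong bond from carbon to hydrogen must stretch a long way before the new bond to C8 gains much strength. It argued that the closed ring would force a bent line on the moving H3. The forecaster concluded that these two demands would push the barrier up. The forecaster expected H3 to be shared in a roughly even way between C3 and C8. It expected H3-C8 to stay the longer of the two at the saddle point. The forecaster reasoned that a mildly exothermic step should have its transition state near the middle of the path.

The geometry comes first, with the hydrogen that goes to carbon. Partner A starts with H3-C3 measuring 1.11 Å at the reactant end of the path. The optimised saddle point has H3-C3 measuring 1.27 Å at the transition state. The forecast of 1.35 Å for H3-C3 proved 0.08 Å too long, which counts as a hit. On its new carbon, H3 shows H3-C8 measuring 1.48 Å. The forecast of 1.45 Å for H3-C8 proved 0.03 Å too short, which counts as a hit. The path closes with H3-C8 measuring 1.11 Å at the product end of the path.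

The hydrogen on oxygen is the next question. Partner A also has O7-H7 measuring 0.98 Å at the reactant end of the path, and the saddle point has O7-H7 measuring 1.31 Å at the transition state. On the nitrogen side, the saddle point has H7-N1 measuring 1.18 Å, and the path closes with H7-N1 measuring 1.02 Å at the product end of the path. The structure has a single imaginary frequency of 1269i cm-1. Of the stretching of the four forming and breaking bonds in the imaginary mode, O7-H7 makes up 38%, and of the stretching of the four forming and breaking bonds in the imaginary mode, H7-N1 makes up 25%.

By bond order is meant the Wiberg bond order in the IAO basis, by charge the IAO charge, at B3LYP-D3(BJ)/def2-SVP. For the two bonds that break, the bond order of H3-C3 at the transition state, 0.57, is larger than that of O7-H7, 0.34. For the two bonds that form, the bond order of H3-C8 at the transition state, 0.35, is smaller than that of H7-N1, 0.55. Between the heavy atoms the saddle point carries a bond order of 1.27 for C3-O7 at the transition state and a bond order of 1.39 for C8-N1. Measured against the two ends of the path, H3-C3 stands at 39% of its change in bond order, and H3-C8 stands at 37% of its change in bond order. At the transition state, H3-C3 and H3-C8 are about equally far along. On the other hydrogen, O7-H7 stands at 59% of its change in bond order at the transition state, and H7-N1 stands at 59% of its change in bond order. At the transition state, O7-H7 and H7-N1 are about equally far along. The four forming and breaking bonds have made 49% of their change in bond order on average at the transition state. The blind forecast that the transition state would be central holds: the transition state is central. Along the path the bonds change in one stage.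

That leaves the energy. Energies are given in electronic energy at B3LYP-D3(BJ)/def2-TZVP//B3LYP-D3(BJ)/def2-SVP in the gas phase and a barrier is counted from the separated molecules, unless something else is named. Between the two sides of the reaction stands a -9.7 kcal/mol reaction energy between the separate, relaxed molecules of the two sides, in electronic energy at B3LYP-D3(BJ)/def2-TZVP//B3LYP-D3(BJ)/def2-SVP in the gas phase. The cost of the saddle point divides into bending each partner out of shape and the attraction between the bent partners. The 56.3 kcal/mol of electronic energy to distort partner A, the 7.2 kcal/mol of electronic energy to distort partner B and the electronic interaction energy of -46.6 kcal/mol between them add up to the barrier of 16.9 kcal/mol in electronic energy above the separated molecules at B3LYP-D3(BJ)/def2-SVP in the gas phase. On the orbitals, the gap from the HOMO of partner B to the LUMO of partner A at B3LYP-D3(BJ)/def2-SVP, 7.9 eV, is larger than the gap from the HOMO of partner A to the LUMO of partner B at B3LYP-D3(BJ)/def2-SVP, 5.8 eV.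

The surrounding medium enters next. The barrier, counted from the separated molecules, rises by 1.3 kcal/mol on the way from the gas phase into the SMD (solvation model based on density) continuum model of acetonitrile, at B3LYP-D3(BJ)/def2-SVP, in electronic energy. The barrier, counted from the separated molecules, moves by 0.9 kcal/mol on the way from the gas phase into a conductor-like polarizable continuum model of toluene, at B3LYP-D3(BJ)/def2-SVP, in electronic energy: the two values count as about the same.

The last question is how high the climb stands across the methods. Keeping the structures of the saddle point and of the minima on both sides as B3LYP-D3(BJ)/def2-SVP gave them, the barrier in electronic energy above the separated molecules in the gas phase is 16.9 kcal/mol at B3LYP-D3(BJ)/def2-SVP, 28.8 kcal/mol at B3LYP/6-31G(d), 15.7 kcal/mol at PBE0-D3(BJ)/def2-SVP, 21.3 kcal/mol at ωB97X-D/def2-SVP and 23.4 kcal/mol at B3LYP-D3(BJ)/def2-TZVP. The blind forecast of 32.0 kcal/mol for the barrier in electronic energy above the separated molecules at B3LYP-D3(BJ)/def2-TZVP//B3LYP-D3(BJ)/def2-SVP in the gas phase proved 8.6 kcal/mol too high.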